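Question: for the step below, what does "the barrier" stand for, and how many numbers can it take?

The ring of atoms in which the bonds change is read from the reaction as drawn, `COC(=O)C[N+:3](=[CH2:7])[O-:2].CC(=O)O[CH:1]=[CH2:4]>>COC(=O)C[N:3]1[CH2:7][C@@H:1](OC(C)=O)[CH2:4][O:2]1`. It has five atoms: O2, N3 and C7 from `[CH2:7]=[N+:3]([O-:2])CC(=O)OC`, and C1 and C4 from `[CH2:4]=[CH:1]OC(C)=O`. O2 carries the negative charge and N3 the positive charge. N3 also bears the ester side chain, and C1 bears the acetoxy group. Two bonds form, C7-C1 and O2-C4. C7-N3 drops to a single bond, and C1-C4 drops to a single bond. The transition state is endo, with the acetoxy group as the reference group. The step drawn here, read from left to right, is a 1,3-dipolar cycloaddition of a nitrone to an alkene.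

Four questions are open. How high is the saddle point? From which starting point is that height counted? What becomes of it when the structures stay and the level changes? What does a solvent model do to it?

A convention comes before any energy: unless something else is named, an energy here is an electronic energy at ωB97M-V/def2-TZVP on geometries from B3LYP-D3(BJ)/def2-SVP in the gas phase and a barrier is counted from the separated molecules. The step then has an 11.2 kcal/mol barrier at ωB97M-V/def2-TZVP//B3LYP-D3(BJ)/def2-SVP in the gas phase, in electronic energy, above the separated molecules.

That zero is one of two. The same saddle point also has an 18.5 kcal/mol barrier at ωB97M-V/def2-TZVP//B3LYP-D3(BJ)/def2-SVP in the gas phase, in electronic energy, above the complex of the two partners. The gap between the two zeros can also be read at the level that produced the geometries. Counted from the complex of the two partners the barrier in electronic energy at B3LYP-D3(BJ)/def2-SVP in the gas phase is 10.8 kcal/mol higher than counted from the separated molecules. One caution: in a basis of this size each partner borrows the other's basis functions once the two are close, which lowers the complex and the transition state by a few kcal/mol against the separated molecules (basis-set superposition).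

Now the structures stay as they are, and only the method for the energy is exchanged. Keeping the structures of the saddle point and of the minima on both sides as B3LYP-D3(BJ)/def2-SVP gave them, the barrier in electronic energy above the separated molecules in the gas phase is 3.6 kcal/mol at B3LYP-D3(BJ)/def2-SVP, 14.0 kcal/mol at B3LYP/6-31G(d), 5.5 kcal/mol at M06-2X/6-31G(d), 9.2 kcal/mol at PBE0-D3(BJ)/def2-TZVP and 11.2 kcal/mol at ωB97M-V/def2-TZVP. Taken one at a time, with B3LYP-D3(BJ)/def2-SVP as the reference, B3LYP/6-31G(d)//B3LYP-D3(BJ)/def2-SVP gives a barrier, counted from the separated molecules, that is 10.4 kcal/mol higher, in electronic energy in the gas phase. Two others stand beside it: with B3LYP-D3(BJ)/def2-SVP as the reference, M06-2X/6-31G(d)//B3LYP-D3(BJ)/def2-SVP gives a barrier, counted from the separated molecules, that is 1.9 kcal/mol higher, in electronic energy in the gas phase, and with B3LYP-D3(BJ)/def2-SVP as the reference, PBE0-D3(BJ)/def2-TZVP//B3LYP-D3(BJ)/def2-SVP gives a barrier, counted from the separated molecules, that is 5.6 kcal/mol higher, in electronic energy in the gas phase.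

Last comes the medium. Two solvents enter, each through two continuum models. With the first solvent, at B3LYP-D3(BJ)/def2-SVP, in electronic energy, a conductor-like polarizable continuum model of acetonitrile in place of the gas phase raises the barrier, counted from the separated molecules, by 4.8 kcal/mol, and at B3LYP-D3(BJ)/def2-SVP, in electronic energy, the SMD (solvation model based on density) continuum model of acetonitrile in place of the gas phase raises the barrier, counted from the separated molecules, by 4.0 kcal/mol. With the second, at B3LYP-D3(BJ)/def2-SVP, in electronic energy, a conductor-like polarizable continuum model of toluene in place of the gas phase raises the barrier, counted from the separated molecules, by 2.5 kcal/mol, and at B3LYP-D3(BJ)/def2-SVP, in electronic energy, the SMD (solvation model based on density) continuum model of toluene in place of the gas phase raises the barrier, counted from the separated molecules, by 2.4 kcal/mol.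

Where does the step lead? It leads to the five-membered ring of `COC(=O)CN1C[C@@H](OC(C)=O)CO1`. The step has a -24.9 kcal/mol reaction energy at B3LYP-D3(BJ)/def2-SVP in the gas phase, in electronic energy, between the minima at the two ends of the path. It also has a -29.8 kcal/mol reaction energy at ωB97M-V/def2-TZVP//B3LYP-D3(BJ)/def2-SVP in the gas phase, in electronic energy, between the minima at the two ends of the path.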